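I have to make two bonds in `CC(C)(C)/[CH:8]=[N+:9](/C)[O-:6].O=[N+]([O-])[CH:4]=[CH2:5]>>CC(C)(C)[C@@H:8]1[N:9](C)[O:6][C@H:4]([N+](=O)[O-])[CH2:5]1`: C8-C5 and O6-C4. Neither of them exists on the left. No bond has to break outright. C8-N9 drops to a single bond. C5-C4 drops to a single bond as well. On the left, N9 carries a positive formal charge and O6 a negative one. In the product, N9 and O6 carry no formal charge.

As drawn, from left to right, this step is a 1,3-dipolar cycloaddition of a nitrone to an alkene.

Now I read the two partners atom by atom. C8 carries a tert-butyl group and one hydrogen. N9 carries a methyl group and is bonded to O6. That settles the left partner. C4 carries the nitro group and one hydrogen. C5 is the methylene end. That settles the right partner. So C8 joins C5, and O6 joins C4. The chain C8, N9, O6, C4, C5 closes on itself, so a ring forms. I count its members in the drawn product: five atoms. The nitro group stays on C4, and the tert-butyl group stays on C8. The path I follow is the exo one.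

I need energies next, so I fix what they mean. Unless the sentence names something else, read every energy as electronic energy at B3LYP-D3(BJ)/def2-SVP in the gas phase and every barrier as measured from the complex of the two partners. I also need a measure for the state of a bond. Bond orders are Wiberg bond orders in the IAO basis.

I watch two contacts on the path, C8-C5 and O6-C4. Once 26% of the stretch of the path in which the bonds change lies behind, the electronic energy at B3LYP-D3(BJ)/def2-SVP in the gas phase has come to 15.0 kcal/mol above the complex of the two partners; C8-C5 measures 2.42 Å (bond order 0.18), O6-C4 measures 2.41 Å (0.13).

Where does the transition state lie? The transition state is reached at 44% of the stretch of the path in which the bonds change.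

How high is it? The calculation gives a barrier of 18.0 kcal/mol in electronic energy above the complex of the two partners at B3LYP-D3(BJ)/def2-SVP in the gas phase. Beside it stands a barrier of 22.2 kcal/mol in electronic energy above the complex of the two partners at ωB97M-V/def2-TZVP//B3LYP-D3(BJ)/def2-SVP in the gas phase.

Is this transition state early or late? Early or late is judged here by the bond orders: on average the two forming bonds have come 34% of their way at the transition state (early under 40%, late over 60%), which makes it early; the place on the way, in per cent of the stretch, is a second measure.

Which of the two new bonds has come further at that saddle point? At the transition state, C8-C5 is further along than O6-C4.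

I go on past the saddle point and look again at C8-C5 and O6-C4. Once 76% of the stretch of the path in which the bonds change lies behind, the electronic energy at B3LYP-D3(BJ)/def2-SVP in the gas phase has come to 2.2 kcal/mol above the complex of the two partners; C8-C5 measures 1.66 Å (bond order 0.89), O6-C4 measures 1.84 Å (0.67).

From the point at 76% of that stretch the energy has 24.2 kcal/mol yet to fall to the minimum at the product end of the path.

The step has a -22.0 kcal/mol reaction energy in electronic energy between the minima at the two ends of the path at B3LYP-D3(BJ)/def2-SVP in the gas phase.

Do the two new bonds change together or one after the other? Along the path C8-C5 changes before O6-C4.

At what place on the path does each new bond reach the midpoint of its change? C8-C5 reaches half of its change at 48% of the stretch of the path in which the bonds change, and O6-C4 reaches half of its change at 66% of that stretch.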